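How high is the barrier of the following step, and where does the step finish in energy? The step as drawn is `c12CCN(C(N(C[CH:9]=[CH2:7])c3[c:1]nc(Oc4ccc(F)cc4)nc3)=O)[C@H](c2cccn1)c1ccc(cc1)F>>[c:1]12[CH2:7][CH:9]CN(C(=O)N3CCc4ncccc4[C@@H]3c3ccc(F)cc3)c2cnc(n1)Oc1ccc(cc1)F`. What happens here is a closure of a six-membered ring by an aryl radical onto an allyl group.

In the reactant, C1 is the radical carbon of the pyrimidine ring. Its neighbours are a ring nitrogen and the ring carbon that carries a urea nitrogen. That urea nitrogen also bears the allyl group: a methylene carbon, then C9, then the terminal C7, with C9 and C7 joined by a double bond. C7 has two hydrogens and C9 has one. The urea carbonyl links this nitrogen to a second nitrogen, part of a fused ring system with a fluorophenyl group, and the pyrimidine also carries a fluorophenoxy group; neither group sits on a reacting atom.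

Comparing the two drawn sides, C7-C1 forms and C7-C9 becomes single. In the product the radical centre is drawn on C9.

How long is the double bond in the reactant? The computation returns C7-C9 of length 1.32 Å at the path's start. What do the two bonds look like at the transition state? The optimised structure has C7-C1 at 2.27 Å in the transition state and C7-C9 measuring 1.35 Å in the transition structure. What are the same two bonds once the ring is closed? The computed structure shows C7-C1 measuring 1.50 Å at the end of the path and C7-C9 measuring 1.49 Å in the path's last minimum.

The energies and coordinates come from the neural network potential OrbMol v2. For the energies, the scale is gas-phase electronic energy, from the reactant-side minimum. The ring closure has a 6.7 kcal/mol barrier. And where does the product lie? The step carries a -35.3 kcal/mol reaction energy between the two end minima. The path was followed from a single starting conformer. The potential imitates ωB97M-V with def2-TZVPD.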